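The two partners are `[H]/N=N\OC` and `CC(N)N`, and the labelled reaction is `[H]/[N:6]=[N:7]\OC.C[CH:1](N)[NH2:5]>>[H]/[N:5]=[C:1](\C)N.CO[NH:7][NH2:6]`. In the first, N6 carries a hydrogen and N7 carries a methoxy group, and the two nitrogens are drawn with a double bond between them. In the second, C1 carries a methyl group, the hydrogen H1 and two amino groups; one of these is N5, which carries H5. Two hydrogens change hands. The bond C1-H1 breaks and the bond H1-N7 forms. The bond N5-H5 breaks and the bond H5-N6 forms. The bond C1-N5 rises to a double bond, and the bond N7-N6 drops to a single bond. The products are `[H]/[N:5]=[C:1](\C)N` and `CO[NH:7][NH2:6]`. The reacting atoms C1, H1, N7, N6, H5 and N5 close a ring of six atoms at the transition state.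

What would one expect from these structures alone? The forecaster reasoned that the two transfers are unlike each other. It reasoned that the passage of H5 from one nitrogen to another should cost little, since N6 has a lone pair to receive it. The forecaster thought that the removal of H1 from carbon should be the harder part, helped by the lone pair on N5 and by the second amino group on C1. From this the forecaster concluded that H5-N6 would change before C1-H1, and that the path would cross one transition state in two stages. The forecaster judged that the overall change should be favourable, so that the transition state would be central. The barrier was expected to be set by the cleavage at carbon and eased by the lone-pair assistance.

Two conventions are needed for the walk along the path. Throughout, by bond order is meant the Wiberg bond order in the IAO basis, by charge the IAO charge. As for the energies, energies are given in electronic energy at B3LYP-D3(BJ)/def2-SVP in the gas phase, unless something else is named, and a barrier is counted from the complex of the two partners.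

The place to look near the reactant end is the pair of contacts from H1 to N7 and from H5 to N6, beside the two bonds that still carry these hydrogens. The calculation gives the following: at 24% of the stretch of the path in which the bonds change the electronic energy at B3LYP-D3(BJ)/def2-SVP in the gas phase is 17.0 kcal/mol above the complex of the two partners, with H1-N7 at 1.69 Å (bond order 0.11), H5-N6 at 1.93 Å (0.04), C1-H1 at 1.10 Å (0.81), N5-H5 at 1.02 Å (0.89).

Where does the summit stand? According to the calculation, the transition state lies at 64% of the stretch of the path in which the bonds change. The climb to it comes out as a 36.9 kcal/mol barrier in electronic energy above the complex of the two partners at B3LYP-D3(BJ)/def2-SVP in the gas phase. On the same geometries the calculation gives a 49.1 kcal/mol barrier in electronic energy above the complex of the two partners at ωB97M-V/def2-TZVP//B3LYP-D3(BJ)/def2-SVP in the gas phase. On the height: the blind forecast of 24.0 kcal/mol for the barrier in electronic energy above the complex of the two partners at B3LYP-D3(BJ)/def2-SVP in the gas phase came out 12.9 kcal/mol too low. On the position of the summit: the blind forecast that the transition state would be central holds: judged by how far the bond changes have come, the transition state is central.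

Do the two hydrogens move as one? The calculation finds that along the path H1-N7 changes before H5-N6. It finds likewise that along the path N5-H5 lags behind C1-H1. On the sequence of the two bonds singled out above: the blind forecast that H5-N6 would change before C1-H1 along the path has the numbers leaning against it: the bond orders put C1-H1 ahead, though the lead is not wide enough on every measure for a firm call. On the shape of the path: the forecast that the path would run in two stages does not hold: the path has a single stage.

What remains is to see where the same four bonds stand near the product end, beyond the summit. There the calculation shows that at 97% of the stretch of the path in which the bonds change the electronic energy at B3LYP-D3(BJ)/def2-SVP in the gas phase is 11.0 kcal/mol above the complex of the two partners, with H1-N7 at 1.05 Å (bond order 0.87), H5-N6 at 1.04 Å (0.79), C1-H1 at 1.91 Å (0.04), N5-H5 at 1.65 Å (0.14).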